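Study note, groups on the reacting atoms: reading `CS[c:6]1o[cH:8][cH:7][cH:9]1.C/[CH:3]=[CH:1]/C=O>>CS[C@@:6]12O[C@@H:8]([CH:7]=[CH:9]1)[C@@H:3](C)[C@@H:1]2C=O`, C6 carries a methylthio group and sits right beside the ring oxygen, C8 carries a hydrogen on the other side of that oxygen, C3 carries a methyl group and C1 carries a formyl group. As drawn, from left to right, this step is a Diels-Alder reaction.

The left side has two molecules. One is a furan, a five-membered ring of C6, C9, C7, C8 and the oxygen, with its double bonds at C6-C9 and C7-C8. The other is a four-carbon unsaturated aldehyde, its double bond at C1-C3, with methyl and formyl on opposite sides of that bond as drawn. The right side has one molecule, a bicycle: a six-membered carbon ring of C6, C9, C7, C8, C3 and C1, with the oxygen as a bridge between C6 and C8. Two bonds form: C6-C1 forms, joining the sulfur-bearing carbon to the formyl-bearing carbon, and C8-C3 forms, joining the other carbon next to the oxygen to the methyl-bearing carbon. Here no connection between atoms is gone; the drawn changes are in bond type. C6-C9 drops to a single bond, C7-C8 drops to a single bond, and C1-C3 drops to a single bond, while C9-C7 rises to a double bond. As drawn, C6, C8, C3 and C1 are stereocentres in the product, and C6 bears sulfur, oxygen and two carbons.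

All energies are electronic energies in the gas phase; the two levels differ in how the energy is computed, not in the structures: the geometries are those of B3LYP-D3(BJ)/def2-SVP; by reaction energy is meant the difference between the separate, relaxed molecules of the two sides. From B3LYP-D3(BJ)/def2-SVP to B3LYP-D3(BJ)/def2-TZVP this step's reaction energy goes from -6.0 kcal/mol to -0.1 kcal/mol: the reaction energy shifts by +5.9 kcal/mol. Over 4,069 counted steps of this class, the median shift is +7.6 kcal/mol, with eight of ten between +5.0 kcal/mol and +8.9 kcal/mol; among those counted, this step lies inside that span. For a further step of this class, add 7.6 kcal/mol to its reaction energy at B3LYP-D3(BJ)/def2-SVP to estimate the one at B3LYP-D3(BJ)/def2-TZVP; 2.6 kcal/mol is the margin, as far as that span reaches from the median; that margin is on the change of level alone. This step by the rule: -6.0 kcal/mol plus 7.6 kcal/mol comes to 1.6 kcal/mol, where B3LYP-D3(BJ)/def2-TZVP gives -0.1 kcal/mol, 1.7 kcal/mol away, inside the margin. B3LYP-D3(BJ)/def2-TZVP puts this step's reaction energy too high: on the same geometries ωB97M-V/def2-TZVP gives -10.8 kcal/mol.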